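`CC/[CH:5]=[N+:8](/C)[O-:2].C[C:7]([N+](=O)[O-])=[CH2:3]`

Five atoms make up the ring in which the bonds change: C5, N8 and O2 from one partner, C3 and C7 from the other. The three-atom partner is `CC/[CH:5]=[N+:8](/C)[O-:2]`, where C5 carries an ethyl group, N8 a methyl group and a formal positive charge, and O2 the formal negative charge. The two-atom partner is `C[C:7]([N+](=O)[O-])=[CH2:3]`, in which C3 is a methylene end and C7 bears both a methyl group and the nitro group.

The product `CC[C@H:5]1[N:8](C)[O:2][CH2:3][C@:7]1(C)[N+](=O)[O-]` shows what has to happen. C5-C7 forms and O2-C3 forms, and these two new bonds close the ring. C5-N8 drops to a single bond, and C7-C3 drops to a single bond. In the calculation the transition state has the endo shape.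

Several things are open. Where do the two new contacts stand on the way up, and where near the end? Where on the path does the transition state lie? Which of the two new bonds has come further there? How high is the barrier?

Two conventions come in here. For what follows, bond orders are Wiberg bond orders in the IAO basis and charges are IAO charges. As for energies, unless something else is named, an energy here is an electronic energy at B3LYP-D3(BJ)/def2-SVP in the gas phase, and a barrier is counted from the complex of the two partners.

The place to look on the climb is the pair of gaps between the partners, one between the two carbon atoms and one between oxygen and the methylene end. The computed path shows that at 27% of the stretch of the path in which the bonds change the electronic energy at B3LYP-D3(BJ)/def2-SVP in the gas phase is 9.0 kcal/mol above the complex of the two partners, with C5-C7 at 2.64 Å (bond order 0.10), O2-C3 at 2.14 Å (0.23).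

Where is the top? According to the calculation, the transition state comes at 51% of the stretch of the path in which the bonds change. Taking all the changing bonds as the measure, judged by how far the bond changes have come, the transition state is central.

Do the two new bonds stand at the same place there? In the optimised saddle point O2-C3 is further along than C5-C7 at the transition state. Each bond also has its own midpoint on the path: O2-C3 is half changed at 49% of the stretch of the path in which the bonds change, and C5-C7 is half changed at 68% of that stretch. On the course as a whole, along the path the bonds change in one stage.

How high is the top? The path's own level yields a barrier in electronic energy above the complex of the two partners at B3LYP-D3(BJ)/def2-SVP in the gas phase that comes to 13.9 kcal/mol. A single-point energy on the same geometries gives a barrier in electronic energy above the complex of the two partners at ωB97M-V/def2-TZVP//B3LYP-D3(BJ)/def2-SVP in the gas phase that comes to 16.4 kcal/mol.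

What remains is the product end, where the thing to look at is again the same two contacts, now as ring bonds of the five-membered heterocycle. There, at 96% of the stretch of the path in which the bonds change the electronic energy at B3LYP-D3(BJ)/def2-SVP in the gas phase is 8.0 kcal/mol below the complex of the two partners, with C5-C7 at 1.73 Å (bond order 0.84), O2-C3 at 1.46 Å (0.93).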